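What happens to the barrier of this step, `C[C@H:7]1[C:2](Oc2ccccc2)=[CH:9][CH2:4][S:1]1(=O)=O>>C/[CH:7]=[C:2](/Oc1ccccc1)[CH:9]=[CH2:4].O=[S:1]=O`, when the level of theory changes?

Let us begin with the bonds. C7-S1 breaks and C4-S1 breaks, so the sulfur atom S1 leaves the carbon framework with its two oxygens as the second product. In the same step, C7-C2 rises to a double bond, C9-C4 rises to a double bond, and C2-C9 drops to a single bond. In the drawn reactant, S1, C7, C2, C9 and C4 make up a ring of five atoms. A methyl group stands on C7 and a phenoxy group on C2, and each stays on its carbon in the diene. As drawn, from left to right, this step is a cheletropic loss of sulfur dioxide from a 3-sulfolene to a diene.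

So far, all of this comes from the drawing. Energies need a calculation, and that begins with geometries. The saddle point and the minima on both sides were optimised at B3LYP-D3(BJ)/def2-SVP. Every other level here is a single point on those geometries. The level is B3LYP-D3(BJ)/def2-SVP in the gas phase and the energies are given in electronic energy, unless something else is named; a barrier is counted from the reactant at its lowest located minimum.

Your question now opens into three. What does going to each other level do to the barrier? What barrier does each level give? And what does each give for the energy between the two sides of the arrow?

Two of the other levels share a basis set and differ in the functional, and the third keeps the functional of the second and changes the basis set. We take them in that order. For the first of them, going from B3LYP-D3(BJ)/def2-SVP to M06-2X/6-311+G(d,p)//B3LYP-D3(BJ)/def2-SVP, in electronic energy in the gas phase, raises the barrier, counted from the reactant at its lowest located minimum, by 10.6 kcal/mol. Staying with that basis set and turning to the other functional, going from B3LYP-D3(BJ)/def2-SVP to ωB97X-D/6-311+G(d,p)//B3LYP-D3(BJ)/def2-SVP, in electronic energy in the gas phase, raises the barrier, counted from the reactant at its lowest located minimum, by 11.4 kcal/mol. Then, with that functional kept and the basis set exchanged, going from B3LYP-D3(BJ)/def2-SVP to ωB97X-D/def2-TZVP//B3LYP-D3(BJ)/def2-SVP, in electronic energy in the gas phase, raises the barrier, counted from the reactant at its lowest located minimum, by 16.4 kcal/mol.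

Those were differences. What are the barriers themselves? Starting from the geometry's own level, the calculation gives a 19.6 kcal/mol barrier in electronic energy above the reactant at its lowest located minimum at B3LYP-D3(BJ)/def2-SVP in the gas phase. Next in the same order comes a 30.2 kcal/mol barrier in electronic energy above the reactant at its lowest located minimum at M06-2X/6-311+G(d,p)//B3LYP-D3(BJ)/def2-SVP in the gas phase. The second single point has a 31.0 kcal/mol barrier in electronic energy above the reactant at its lowest located minimum at ωB97X-D/6-311+G(d,p)//B3LYP-D3(BJ)/def2-SVP in the gas phase. The third single point brings us to a 36.0 kcal/mol barrier in electronic energy above the reactant at its lowest located minimum at ωB97X-D/def2-TZVP//B3LYP-D3(BJ)/def2-SVP in the gas phase.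

Now for the two sides of the arrow: the ring on the left, the diene and sulfur dioxide on the right. Again we start from the geometry's own level, which has a 9.2 kcal/mol reaction energy in electronic energy between the separate, relaxed molecules of the two sides at B3LYP-D3(BJ)/def2-SVP in the gas phase. For the first single point, the result is a 15.5 kcal/mol reaction energy in electronic energy between the separate, relaxed molecules of the two sides at M06-2X/6-311+G(d,p)//B3LYP-D3(BJ)/def2-SVP in the gas phase. The second single point has a 14.2 kcal/mol reaction energy in electronic energy between the separate, relaxed molecules of the two sides at ωB97X-D/6-311+G(d,p)//B3LYP-D3(BJ)/def2-SVP in the gas phase. The third single point arrives at an 18.5 kcal/mol reaction energy in electronic energy between the separate, relaxed molecules of the two sides at ωB97X-D/def2-TZVP//B3LYP-D3(BJ)/def2-SVP in the gas phase.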